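What can be read off the drawing? The five-membered ring of `CN1[CH2:1][CH:2]=[C:6](c2cccc(C(F)(F)F)c2)[CH2:5]1` carries a methyl group on its nitrogen, and C1 and C5, the two carbons that give up hydrogen, are both bonded to that nitrogen. C5 is also bonded to C6, which bears an aryl ring with a trifluoromethyl group in the meta position. C1 is bonded to C2, the other end of the drawn double bond. H1-H5 forms, while H1-C1 and C5-H5 break; C1-C2 and C6-C5 gain double-bond character and C2-C6 drops to a single bond. As drawn, from left to right, this step is a loss of dihydrogen from a five-membered ring (a 1,4-elimination across the ring).

What should such a step cost? From the structures one would expect a tight saddle point, with H1 and H5 starting apart and both old bonds to hydrogen stretching ahead of the new one. The forecaster expected the nitrogen lone pair and the aryl ring to help only a little, and it reasoned that the trifluoromethyl group would be too remote to matter. The forecaster judged that the new aromatic ring and its conjugation with the aryl group would repay the cost of two broken bonds set against one new bond. It expected the step to end close to thermoneutral and slightly uphill.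

What must be fixed before any number means something? Energies are given in electronic energy at ωB97M-V/def2-TZVP//B3LYP-D3(BJ)/def2-SVP in the gas phase, unless something else is named, and a barrier is counted from the reactant at its lowest located minimum.

How high is the saddle point, then? The climb comes to a barrier of 47.9 kcal/mol in electronic energy above the reactant at its lowest located minimum at ωB97M-V/def2-TZVP//B3LYP-D3(BJ)/def2-SVP in the gas phase. The blind forecast of 44.0 kcal/mol for the barrier in electronic energy above the reactant at its lowest located minimum at ωB97M-V/def2-TZVP//B3LYP-D3(BJ)/def2-SVP in the gas phase came out 3.9 kcal/mol too low.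

And what separates the two sides? The calculation finds a reaction energy of 5.9 kcal/mol in electronic energy between the separate, relaxed molecules of the two sides at ωB97M-V/def2-TZVP//B3LYP-D3(BJ)/def2-SVP in the gas phase. The blind forecast of 3.0 kcal/mol for the reaction energy in electronic energy between the separate, relaxed molecules of the two sides at ωB97M-V/def2-TZVP//B3LYP-D3(BJ)/def2-SVP in the gas phase came out 2.9 kcal/mol too low.

Does the barrier stay put when only the method changes? On the geometries optimised at B3LYP-D3(BJ)/def2-SVP, the saddle point's and those of the minima on both sides, the barrier in electronic energy above the reactant at its lowest located minimum in the gas phase comes to 45.7 kcal/mol at B3LYP-D3(BJ)/def2-SVP, 50.0 kcal/mol at B3LYP/6-31G(d), 50.1 kcal/mol at M06-2X/6-31G(d), 49.2 kcal/mol at ωB97X-D/def2-TZVP and 47.9 kcal/mol at ωB97M-V/def2-TZVP.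

What does each change of level amount to, counted from the geometry's own level? Going from B3LYP-D3(BJ)/def2-SVP to B3LYP/6-31G(d)//B3LYP-D3(BJ)/def2-SVP, in electronic energy in the gas phase, raises the barrier, counted from the reactant at its lowest located minimum, by 4.3 kcal/mol. Next, going from B3LYP-D3(BJ)/def2-SVP to M06-2X/6-31G(d)//B3LYP-D3(BJ)/def2-SVP, in electronic energy in the gas phase, raises the barrier, counted from the reactant at its lowest located minimum, by 4.4 kcal/mol. And lastly, going from B3LYP-D3(BJ)/def2-SVP to ωB97X-D/def2-TZVP//B3LYP-D3(BJ)/def2-SVP, in electronic energy in the gas phase, raises the barrier, counted from the reactant at its lowest located minimum, by 3.6 kcal/mol.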